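To get from left to right in `C[NH:5][NH:2][C:3](N)(N)[CH3:9]>>C/[N:5]=[NH+:2]/[C-:3](N)N.[CH4:9]`, C9-H5 has to be made, and C3-C9 and N5-H5 have to be broken. This step is classed by the bonds that change in it: a carbon-hydrogen bond forms, a carbon-carbon bond breaks, a hydrogen-nitrogen bond breaks and a nitrogen-nitrogen single bond becomes a double bond; the other members are steps that start from one molecule, taken from a public data set and computed anew, that share this pattern. The sorting looks at the changing bonds and at which of them share an atom, at nothing beyond in the molecule; the members hold up to 10 non-hydrogen atoms. The starting material is one open-chain molecule, a hydrazine with a carbon substituent on each nitrogen. N5 carries H5 and a methyl group, and this methyl carbon is a different one from C9. N2 carries a hydrogen of its own and links N5 to C3. C3 has four neighbours: N2, two amino groups and the methyl carbon C9. The two atoms that give something up, C3 and N5, are both bonded to N2, so C9 and H5 start out on the two ends of a three-atom chain. H5 and C9 end up bonded to each other in methane, which carries off the three hydrogens that C9 already had. The other product is new in three ways: a double bond joins the two nitrogens, N2 bears a formal positive charge and C3 bears a formal negative charge. In that product N5 holds its methyl group and no hydrogen, and C3 has three nitrogen neighbours and no carbon neighbour. Electronic energies in the gas phase, barriers from the minimum at the reactant end of the path; both levels on geometries from B3LYP-D3(BJ)/def2-SVP. From B3LYP/def2-SVP to B3LYP-D3(BJ)/def2-SVP this step's barrier goes from 53.8 kcal/mol to 53.3 kcal/mol: by -0.5 kcal/mol. For that change the class's median is -0.4 kcal/mol over 57 steps computed alike; eight of ten lie between -0.9 kcal/mol and +0.3 kcal/mol; this step lies inside that span. A small median move, -0.4 kcal/mol: the allowance is what to mind; take the barrier at B3LYP/def2-SVP of a next step computed alike and add the median of its class; the barrier at B3LYP-D3(BJ)/def2-SVP should lie within 0.7 kcal/mol of that: eight of ten or more of the counted steps lay inside. Taken as it is, this step's barrier at B3LYP/def2-SVP misses the one at B3LYP-D3(BJ)/def2-SVP by 0.5 kcal/mol; with the median added the sum reads 53.4 kcal/mol and misses by 0.1 kcal/mol: within the allowance. This step belongs to the 57 steps counted. On the same geometries the more reliable ωB97M-V/def2-TZVP gives this step a barrier of 61.4 kcal/mol.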